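A: Start with the drawn reactant and product: `c1ccc(Oc2ccc[c:8]([N:7]=[N+:2]=[N-:1])[n:4]2)cc1>>c1ccc(Oc2ccc[c:8]3[n:7][n:2][n:1][n:4]23)cc1`. The reactant has a six-membered ring with one ring nitrogen, N4. The azide group sits on C8 through N7, and C8 is bonded to N4. On the other side of N4, the neighbouring ring carbon carries a phenoxy group, whose oxygen links that ring to a phenyl ring.

B: So N4 has the azide chain beside it. What stands at the far end of that chain?

A: The far end is N1, and the chain runs N1, N2, N7 to C8. On the right of the arrow N1 is bonded to N4, so a new ring closes through C8, N7, N2, N1 and N4. The drawn product has a five-membered ring fused to the six-membered ring.

B: Which bonds change?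

A: N4-N1 forms, and it is the one new bond. C8-N7, N7-N2 and N2-N1 stay in place and change their order. The phenoxy group carries no bond that changes. As drawn, from left to right, this step is an azide-tetrazole ring closure.

B: What is open, then? How many stages are there, where does the transition state lie, how high is the barrier, and how do N4 and N1 stand at the top?

A: Let us walk along the path from the reactant end. Unless something else is named, an energy here is an electronic energy at B3LYP-D3(BJ)/def2-SVP in the gas phase, and a barrier is counted from the minimum at the reactant end of the path. The bond orders are of Wiberg's kind, in the IAO basis. The atoms to watch are N4 and N1. In the calculation, 3% into the stretch of the path in which the bonds change, the electronic energy at B3LYP-D3(BJ)/def2-SVP in the gas phase stands at 15.6 kcal/mol above the minimum at the reactant end of the path; N4-N1 is 2.41 Å long (bond order 0.09).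

B: How many stages does the path have?

A: The path has a single stage.

B: Where does the transition state lie?

A: The transition state lies at 54% of the stretch of the path in which the bonds change. Judged by how far the bond changes have come, the transition state is central.

B: How high is the barrier?

A: The climb comes out as a barrier of 23.7 kcal/mol in electronic energy above the minimum at the reactant end of the path at B3LYP-D3(BJ)/def2-SVP in the gas phase. Beside it stands a barrier of 22.2 kcal/mol in electronic energy above the minimum at the reactant end of the path at ωB97M-V/def2-TZVP//B3LYP-D3(BJ)/def2-SVP in the gas phase.

B: And how do N4 and N1 stand at that place on the path?

A: 54% into the stretch of the path in which the bonds change, the electronic energy at B3LYP-D3(BJ)/def2-SVP in the gas phase stands at 23.7 kcal/mol above the minimum at the reactant end of the path; N4-N1 is 1.89 Å long (bond order 0.51). At 54% of that stretch the path is not yet at its end: the energy there lies 15.2 kcal/mol above the minimum at the product end of the path. The calculation gives a reaction energy in electronic energy between the minima at the two ends of the path at B3LYP-D3(BJ)/def2-SVP in the gas phase that comes to 8.5 kcal/mol.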